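What the forecaster could see was the drawn step, the bonds that change, the level, the medium and the question put to it. What it could not see was any number from the calculation. The step as drawn is `C[S@:5](=[O:6])[CH2:8]/[CH:7]=[CH:4]/C1CCC1>>C[S:5][O:6][C@@H:4](C1CCC1)[CH:7]=[CH2:8]`.

The step drawn here, read from left to right, is a [2,3]-sigmatropic rearrangement of an allylic sulfoxide or selenoxide (the Mislow-Evans type).

On the left, S5 carries a methyl group, O6 and C8, and the chain runs from C8 through C7 to C4, with a double bond between C7 and C4. C4 also bears the cyclobutyl ring. On the right, O6 sits on C4, S5 keeps the methyl group and O6, and the double bond lies between C7 and C8. Reading across, C4-O6 forms and C8-S5 breaks, while C7-C8 rises to a double bond, C4-C7 drops to a single bond and S5-O6 drops to a single bond.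

The forecaster reasoned that the sulfoxide side should be the more stable one. It reasoned that a strong sulfur-oxygen double bond would be traded for a weaker single bond plus a carbon-oxygen bond. The forward step would then be uphill, and the forecaster expected that to push the barrier up. It expected the tidy cyclic transition state to keep the climb in check. The forecaster judged that the cyclobutyl group on C4 should help slightly by supporting positive character at that carbon. It assumed that the gas phase would help as well by leaving the polar sulfoxide with no solvent to stabilize it. The forecaster concluded with one figure for the barrier.

For the transition state, the forecaster pictured a forming C4-O6 bond that would still be long. It expected C8-S5 to be stretched beyond its normal length. It guessed a figure for each of the two distances. The forecaster reasoned that an uphill step should shift the transition state toward the product side. It concluded that the saddle point would be late and not central.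

Turning to the numbers, the level is ωB97M-V/def2-TZVP//B3LYP-D3(BJ)/def2-SVP in the gas phase and the energies are given in electronic energy with zero-point energy, unless something else is named; a barrier is counted from the minimum at the reactant end of the path. The step comes with a -0.3 kcal/mol reaction energy in electronic energy with zero-point energy between the minima at the two ends of the path at ωB97M-V/def2-TZVP//B3LYP-D3(BJ)/def2-SVP in the gas phase. Keeping the structures of the saddle point and of the minima on both sides as B3LYP-D3(BJ)/def2-SVP gave them, the barrier in electronic energy with zero-point energy above the minimum at the reactant end of the path in the gas phase is 10.6 kcal/mol at B3LYP-D3(BJ)/def2-SVP, 17.7 kcal/mol at B3LYP-D3(BJ)/def2-TZVP, 19.3 kcal/mol at ωB97X-D/6-311+G(d,p), 17.1 kcal/mol at ωB97X-D/def2-SVP and 23.9 kcal/mol at ωB97M-V/def2-TZVP. The blind forecast of 22.0 kcal/mol for the barrier in electronic energy with zero-point energy above the minimum at the reactant end of the path at ωB97M-V/def2-TZVP//B3LYP-D3(BJ)/def2-SVP in the gas phase was 1.9 kcal/mol too low, which counts as a hit.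

Next comes the new carbon-oxygen contact. The optimised saddle point has a C4-O6 distance of 2.11 Å at the transition state, on the way to a C4-O6 distance of 1.44 Å at the product end of the path. The blind forecast of 2.10 Å for C4-O6 at the transition state was 0.01 Å too short, which counts as a hit.

On the sulfur side, the path begins with a C8-S5 distance of 1.88 Å at the reactant end of the path and reaches a C8-S5 distance of 2.50 Å at the transition state. The forecast of 2.40 Å for C8-S5 was 0.10 Å too short, which counts as a hit.

By bond order is meant the Wiberg bond order in the IAO basis, by charge the IAO charge, at B3LYP-D3(BJ)/def2-SVP. With that settled, how far have the bonds come at the saddle point? The two bonds in play have a C4-O6 bond order of 0.32 at the transition state and a C8-S5 bond order of 0.34. Along the chain and at sulfur, the structure has a C7-C8 bond order of 1.48, a C4-C7 bond order of 1.44 and an S5-O6 bond order of 1.16. Sulfur has a charge of 1.03 e on S5 at the reactant end of the path and then a charge of 0.66 e on S5 at the transition state. For oxygen the same two points give a charge of -0.87 e on O6 at the reactant end of the path and a charge of -0.71 e on O6 at the transition state.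

C4-O6 stands at 33% of its change in bond order, and C8-S5 stands at 58% of its change in bond order. C8-S5 is further along than C4-O6 at the transition state, with a synchronicity of 0.73 at the transition state. On average the two forming and breaking bonds stand at 46% of their change in bond order at the transition state. The blind forecast that the transition state would be late does not hold: the saddle point is central. In solution an allylic sulfoxide is as a rule more stable than its sulfenate, so that rearrangement usually runs slightly uphill.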